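What do people mean by "the barrier" of this step, when one saddle point can carry several numbers?

Start with the bonds that have to change in `Fc1c(F)c(F)c([C@@H:2]2[CH:6]=[C:1](C(F)(F)F)[O:4]2)c(F)c1F>>Fc1c(F)c(F)c(/[CH:2]=[CH:6]/[C:1](C(F)(F)F)=[O:4])c(F)c1F`. O4-C2 breaks. O4-C1 rises to a double bond, C6-C2 rises to a double bond, and C1-C6 drops to a single bond. The reactant holds a four-membered ring, and that ring is gone in the product. C1 carries the trifluoromethyl group and C2 carries the pentafluorophenyl ring at both ends of the path. The step drawn here, read from left to right, is a four-electron ring opening of a 2H-oxete.

Two questions are open now. How high does the path climb between these two structures? And if we keep the structures exactly as they are and change only the method for the energy, does the height stay put, and if it moves, by how much?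

Before any number, we have to say what kind of number we mean. The setting, unless another is named: electronic energy, ωB97M-V/def2-TZVP//B3LYP-D3(BJ)/def2-SVP, the gas phase, with a barrier measured from the minimum at the reactant end of the path. For our step the calculation finds a barrier that comes to 21.5 kcal/mol in electronic energy above the minimum at the reactant end of the path at ωB97M-V/def2-TZVP//B3LYP-D3(BJ)/def2-SVP in the gas phase.

Now for the second question, the one about method. With the saddle point and the minima on both sides kept as optimised at B3LYP-D3(BJ)/def2-SVP, the barrier in electronic energy above the minimum at the reactant end of the path in the gas phase comes to 17.2 kcal/mol at B3LYP-D3(BJ)/def2-SVP, 23.8 kcal/mol at M06-2X/6-311+G(d,p), 20.9 kcal/mol at PBE0-D3(BJ)/def2-SVP and 21.5 kcal/mol at ωB97M-V/def2-TZVP. Each of those numbers belongs to the same saddle point, and each is a correct answer for its own method. Two of them can also be quoted as a shift from the level that supplied the geometries. Set against B3LYP-D3(BJ)/def2-SVP, M06-2X/6-311+G(d,p)//B3LYP-D3(BJ)/def2-SVP raises the barrier, counted from the minimum at the reactant end of the path, by 6.6 kcal/mol; both barriers are in electronic energy in the gas phase. Set against B3LYP-D3(BJ)/def2-SVP, PBE0-D3(BJ)/def2-SVP//B3LYP-D3(BJ)/def2-SVP raises the barrier, counted from the minimum at the reactant end of the path, by 3.7 kcal/mol; both barriers are in electronic energy in the gas phase.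

One thing remains: where does the step lead? It ends at `[O:4]=[C:1](/[CH:6]=[CH:2]/c1c(F)c(F)c(F)c(F)c1F)C(F)(F)F`, whose C6-C2 double bond carries the pentafluorophenyl ring. The step has a -33.6 kcal/mol reaction energy in electronic energy between the minima at the two ends of the path at B3LYP-D3(BJ)/def2-SVP in the gas phase. The step has a -27.7 kcal/mol reaction energy in electronic energy between the minima at the two ends of the path at ωB97M-V/def2-TZVP//B3LYP-D3(BJ)/def2-SVP in the gas phase.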